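The drawing to start from is `FC(F)[CH2:8][OH:9].FC(F)[C:6](C1CCC1)=[O:1]>>FC(F)[CH:8]=[O:9].FC(F)[C@@H:6](C1CCC1)[OH:1]`. The forecaster thought of a direct exchange in which H8 would move as a hydride from C8 to C6 and H9 would move as a proton from O9 to O1. The step drawn here, read from left to right, is an uncatalysed transfer of two hydrogens from an alcohol to a carbonyl group. To fix the names, partner A is `[OH:9][CH2:8]C(F)F`, which bears H8, H9, C8 and O9, and partner B is `[O:1]=[C:6](C(F)F)C1CCC1`, which bears O1 and C6.

The drawing itself settles which bonds change. H8-C8 breaks and H8-C6 forms; O9-H9 breaks and H9-O1 forms. C8-O9 rises to a double bond, and C6-O1 drops to a single bond. A difluoromethyl group stands on C8 and another on C6, and C6 also carries the cyclobutyl ring.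

The forecaster pictured C8, H8, C6, O1, H9 and O9 in one cyclic arrangement with no metal to organize it. The forecaster reasoned that the cost of such a transfer would lie in the hydride bridging two carbons during the breaking of the carbonyl pi bond. The difluoromethyl group on C8 should make the departing hydride less willing to leave and so should add to the barrier. The same group on C6 should make that carbon a better hydride acceptor and should partly compensate. The cyclobutyl group was expected to nudge the barrier slightly upward.

The forecaster judged the change from a primary alcohol and a ketone to an aldehyde and a secondary alcohol to be close to thermoneutral or slightly uphill. The transition state should therefore sit near the middle of the path. For the proton, the forecaster pictured H9 shared between the two oxygens at roughly comparable distances. It reasoned that the bond to O9 would stay a little shorter than the forming bond to O1 because the proton would trail the hydride motion.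

The calculation now takes over, and here the level is ωB97M-V/def2-TZVP//B3LYP-D3(BJ)/def2-SVP in the gas phase, energies are told in electronic energy with zero-point energy and a barrier is measured from the separated molecules, save where something else is named. A first figure for the climb is a barrier of 20.0 kcal/mol at B3LYP-D3(BJ)/def2-SVP in the gas phase, in electronic energy, above the separated molecules. The second figure is a barrier of 27.2 kcal/mol at ωB97M-V/def2-TZVP//B3LYP-D3(BJ)/def2-SVP in the gas phase, in electronic energy with zero-point energy, above the separated molecules. The blind forecast of 44.0 kcal/mol for the barrier in electronic energy with zero-point energy above the separated molecules at ωB97M-V/def2-TZVP//B3LYP-D3(BJ)/def2-SVP in the gas phase came out 16.8 kcal/mol too high. Beyond the saddle point, the two sides of the drawing stand apart by a 4.2 kcal/mol reaction energy at ωB97M-V/def2-TZVP//B3LYP-D3(BJ)/def2-SVP in the gas phase, in electronic energy with zero-point energy, between the separate, relaxed molecules of the two sides.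

The saddle point itself has a single imaginary frequency of 1409i cm-1. Around the oxygen that receives the proton, the optimised structure has H9-O1 measuring 1.15 Å at the transition state, on the way to H9-O1 measuring 0.97 Å at the product end of the path. The blind forecast of 1.25 Å for H9-O1 at the transition state came out 0.10 Å too long, which counts as a hit. The bond that breaks on the other oxygen begins with O9-H9 measuring 0.97 Å at the reactant end of the path and reaches O9-H9 measuring 1.24 Å at the transition state. The forecast of 1.18 Å for O9-H9 came out 0.06 Å too short, which counts as a hit. The guess that O9-H9 would stay shorter than H9-O1 does not hold, however: O9-H9 is the longer of the two at the transition state. The hydride stands between its two carbons, with H8-C8 measuring 1.33 Å and H8-C6 measuring 1.36 Å.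

This geometry has its price on each partner. The electronic distortion energy of partner A at B3LYP-D3(BJ)/def2-SVP in the gas phase, 54.3 kcal/mol, is larger than that of partner B, 15.6 kcal/mol. Against that price stands an electronic interaction energy of -50.0 kcal/mol between the two distorted partners at the transition state at B3LYP-D3(BJ)/def2-SVP in the gas phase.

The electronic side of the step comes next, and by bond order is meant the Wiberg bond order in the IAO basis, by charge the IAO charge, at B3LYP-D3(BJ)/def2-SVP. Between the molecules, partner A has given up 0.17 e of charge at the transition state, and partner B has taken up 0.17 e of charge at the transition state. Among the bonds that break, the bond order of H8-C8 at the transition state, 0.47, is larger than that of O9-H9, 0.38. Among the bonds that form, the bond order of H8-C6 at the transition state, 0.44, and that of H9-O1, 0.49, are about the same. The two carbon-oxygen bonds of the cycle show a bond order of 1.34 for C8-O9 at the transition state and a bond order of 1.27 for C6-O1.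

How far has each pair come? H8-C8 and H8-C6 are about equally far along at the transition state, and H9-O1 and O9-H9 are about equally far along at the transition state. Seen over the whole path, along the path the bonds change in one stage, and along the path H9-O1 and H8-C6 change together. The four bonds taken as a set show a synchronicity of 0.95 at the transition state. The four forming and breaking bonds have made 53% of their change in bond order on average at the transition state. The blind forecast that the transition state would be central holds: this is a central transition state.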